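The groups on the reacting atoms can be read straight from the drawn reaction, `CC(=O)Oc1cccc([C:2]#[N+:9][S-:4])c1.CO[CH:6]=[CH2:7]>>CO[C@H:6]1[S:4][N:9]=[C:2](c2cccc(OC(C)=O)c2)[CH2:7]1`. One reactant, `CC(=O)Oc1cccc([C:2]#[N+:9][S-:4])c1`, carries a chain of three atoms, C2, N9 and S4, drawn with a triple bond between C2 and N9, a formal positive charge on N9 and a formal negative charge on S4. Of these three atoms, C2 alone bears a substituent: a benzene ring, joined directly to it. That ring also carries an acetate ester through the ester's single-bonded oxygen, and one ring carbon stands between the carbon holding C2 and the carbon holding that oxygen. The ester group therefore sits on the ring and at a distance from the chain, separated from C2 by several bonds. N9 bears nothing beyond its two neighbours in the chain, and S4 is a chain end with one neighbour.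

The other reactant, `[CH2:7]=[CH:6]OC`, is an alkene of two carbons. C6 holds a methoxy group and one hydrogen, whereas C7 is a methylene end with two hydrogens. The two ends of the double bond thus differ as drawn: oxygen stands on C6, and hydrogen alone stands on C7.

The product, `CO[C@@H:6]1[CH2:7][C:2](c2cccc(OC(C)=O)c2)=[N:9][S:4]1`, shows how the two ends pair up. C2 is joined to C7, and S4 is joined to C6, so the carbon with the methoxy group stands next to sulfur, and the carbon with the benzene ring stands next to the methylene group. The product holds a five-membered ring of three carbons, one nitrogen and one sulfur. C6 is drawn with one defined configuration. Nitrogen and sulfur remain bonded to each other, and the ester group comes through as drawn.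

Each number in a solvent rests on single points at the gas-phase geometries, in electronic energy at B3LYP-D3(BJ)/def2-SVP, and is set against the gas phase; the barrier is counted from the complex of the two partners; up to 0.5 kcal/mol counts as about the same. For the joining of these two partners, the calculation gives a barrier of 14.3 kcal/mol in the gas phase. The conductor-like model raises the barrier by 0.1 kcal/mol in acetonitrile and leaves it unchanged to the tenth of a kcal/mol in toluene: both count as about the same as in the gas phase. SMD raises the barrier by 0.1 kcal/mol in acetonitrile and lowers it by 0.1 kcal/mol in toluene: both count as about the same as in the gas phase. The conductor-like model and SMD lie within 0.5 kcal/mol of each other in the barrier, for each solvent. Charges are IAO charges. The labelled atoms are C2, N9 and S4 of the three-atom chain and C6 and C7 of the alkene as drawn: C2-C7 and S4-C6 form, C2-N9 drops from a triple to a double bond, and C7-C6 drops to a single bond. At the transition state the labelled atoms bear about as much charge, signs aside, as at the reactant end of the path. In every 100 steps computed alike whose labelled atoms bear about as much charge, signs aside, at the transition state, acetonitrile in the conductor-like model lowers the barrier in 46, raises it in 18 and leaves it about the same in 36: this step belongs to the 36 with about the same barrier; in SMD acetonitrile leaves this step's barrier about the same.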